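`N#CC[C:3](CC#N)=[S+:8][O-:1].c1coc(C[C:6]#[CH:5])n1`

Five atoms, C3, S8, O1, C5 and C6, make up the ring in which the bonds change in `N#CC[C:3](CC#N)=[S+:8][O-:1].c1coc(C[C:6]#[CH:5])n1>>N#CC[C:3]1(CC#N)[S:8][O:1][CH:5]=[C:6]1Cc1ncco1`. Three of the five belong to the sulfur-containing molecule: C3 is doubly bonded to S8, S8 is singly bonded to O1, and the drawing places a formal positive charge on S8 and a formal negative charge on O1. C3 carries two cyanomethyl groups, identical as drawn. The remaining two belong to the oxazole-bearing molecule, in which C5 and C6 are joined by a triple bond. C5 is the terminal carbon and bears a hydrogen. C6 bears a methylene group, which links it to the oxazole carbon lying between the ring oxygen and the ring nitrogen. In the reaction, C3-C6 forms between the carbon end of the sulfur unit and the substituted carbon of the triple bond, and O1-C5 forms between the oxygen end and the terminal carbon. No bond breaks, and C3-S8 drops to a single bond. The product has a new five-membered ring and no formal charges. In it, C3 has four single bonds, O1 bridges S8 and C5, and a double bond joins C5, with its hydrogen, to C6.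

We have computed 36 reactions of this reaction's class ourselves and counted them into a card (the numbers of one class's reactions, counted together); as drawn, each of them is a 1,3-dipolar cycloaddition of a sulfine (a thiocarbonyl oxide) to an alkyne; without exception they pair a thiocarbonyl S-oxide with a terminal alkyne; for each the path counted is the one that bonds the substituted carbon of the alkyne to the carbon end of the dipole. At ωB97M-V/def2-TZVP//B3LYP-D3(BJ)/def2-SVP in the gas phase, all energies are electronic; a barrier counts from the separated molecules. The card's barriers: median 22.4 kcal/mol; eight in ten from 17.3 kcal/mol to 25.4 kcal/mol. The card checks itself: one member is left out and estimated by the median of the rest, and so each in turn; the mean miss is 3.2 kcal/mol, and for 31% of the members the estimate comes within two kcal/mol. Without this reaction in the count the card's median, its estimate, is 23.0 kcal/mol. This reaction's calculated barrier is 20.3 kcal/mol. That lies inside the span of the card's middle eight tenths. The estimate stands 2.7 kcal/mol too high, which is about as large as the 3.2 kcal/mol that the card errs by on the mean. At the saddle point, C3-C6 spans 2.26 Å to 2.40 Å over the card's middle eight tenths, is estimated at 2.32 Å and calculated at 2.29 Å; O1-C5 spans 1.99 Å to 2.11 Å over the card's middle eight tenths, is estimated at 2.05 Å and calculated at 2.11 Å.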